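The question is how the step `COc1ccccc1[SiH2:6][CH2:1][C:4]#[N:5]>>COc1ccccc1[SiH2:6][N:5]=[C:4]=[CH2:1]` runs along its path and how high its barrier stands.

On the left, Si6 carries two hydrogens and a phenyl ring, and that ring has a methoxy group on the carbon next to the one bonded to silicon. The fourth substituent of Si6 is the methylene carbon C1. C1 carries two hydrogens and is bonded to C4, the carbon of the cyano group, and N5 is the terminal nitrogen of that group. On the right, Si6 keeps its ring and its two hydrogens, and its fourth substituent is N5. C4 now stands between N5 and C1 with a double bond to each, and C1 is a methylene end. Reading the two sides against each other, Si6-N5 forms and Si6-C1 breaks. C1-C4 is single on the left and double on the right, and C4-N5 is triple on the left and double on the right. The ring, the methoxy group and the hydrogens are drawn alike on both sides.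

The step drawn here, read from left to right, is a 1,3 shift of silicon from carbon to nitrogen in alpha-silyl nitriles.

What remains open can only come from the calculation. For the numbers that now enter, energies are given in electronic energy at B3LYP-D3(BJ)/def2-SVP in the gas phase, unless something else is named, and a barrier is counted from the minimum at the reactant end of the path. For the bonds, the charges are IAO charges and the bond orders are of Wiberg's kind, in the IAO basis. In the calculation, the path runs in one stage.

Where on the path does the transition state lie? The transition state is reached at 41% of the stretch of the path in which the bonds change. How high does it stand? The calculation finds a 57.2 kcal/mol barrier at B3LYP-D3(BJ)/def2-SVP in the gas phase, in electronic energy, above the minimum at the reactant end of the path. Beside it stands a 54.6 kcal/mol barrier at ωB97M-V/def2-TZVP//B3LYP-D3(BJ)/def2-SVP in the gas phase, in electronic energy, above the minimum at the reactant end of the path.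

How far have Si6-N5 and Si6-C1 changed at the transition state? At the transition state the two forming and breaking bonds stand, on average, at 49% of their change in bond order; under 40% counts as early and over 60% as late, so it is central; the per cent of the stretch measures something else, the place on the way.

The atoms to watch next are Si6, N5 and C1. 49% into the stretch of the path in which the bonds change, the electronic energy at B3LYP-D3(BJ)/def2-SVP in the gas phase stands at 54.1 kcal/mol above the minimum at the reactant end of the path; Si6-N5 is 2.15 Å long (bond order 0.35), Si6-C1 is 2.53 Å long (0.13). Then the eye stays on Si6 and its bonds to N5 and C1. 99% into that stretch the energy stands at 16.1 kcal/mol; Si6-N5 is 1.80 Å long (bond order 0.74), Si6-C1 is 3.36 Å long (0.04). The point at 99% of that stretch is not the path's end: its energy stands 8.2 kcal/mol above the minimum at the product end of the path. The step has a reaction energy of 7.9 kcal/mol at B3LYP-D3(BJ)/def2-SVP in the gas phase, in electronic energy, between the minima at the two ends of the path.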